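The bonds at stake in `CC[C:1]#[CH:7].C[BH:5]C>>CC[C:1](=[CH2:7])[B:5](C)C` are C1-B5 and C7-H5, which form, and B5-H5, which breaks. The step drawn here, read from left to right, is a hydroboration of an alkyne by a free monomeric borane, boron and hydrogen adding to one side over four centres. Two molecules stand on the left. The alkyne is a chain of four carbons with its triple bond C1-C7 at one end: C7 carries one hydrogen, and C1 carries an ethyl group. The borane is dimethylborane, whose boron B5 carries two methyl groups and the hydrogen H5. One molecule stands on the right, an alkenylborane. Its new bond C1-B5 joins the boron to the carbon that bears the ethyl group. H5 passes from B5 to C7, which becomes a methylene end with two hydrogens. C1-C7 is drawn there as a double bond. B5 carries three carbons, C1 and the two methyl carbons, and no hydrogen. Both levels are run on one set of geometries, from B3LYP-D3(BJ)/def2-SVP; the comparison is of electronic energies in the gas phase; each reaction energy is taken between the separate, relaxed molecules of the two sides. This step's reaction energy is -50.7 kcal/mol at B3LYP-D3(BJ)/def2-SVP and -46.6 kcal/mol at B3LYP-D3(BJ)/def2-TZVP; that is a shift of +4.1 kcal/mol. Over 104 counted steps of this class, the shift has its median at +4.4 kcal/mol; +4.0 kcal/mol to +5.3 kcal/mol holds eight of ten; among those counted, this step lies inside that span. For a further step in this class, add 4.4 kcal/mol to the value at B3LYP-D3(BJ)/def2-SVP, and the result estimates that step's reaction energy at B3LYP-D3(BJ)/def2-TZVP, allowing 0.9 kcal/mol (how far that span reaches from its median); it is the shift's spread that the margin measures: how near either level comes to the true value is another matter. For this step the rule yields -50.7 kcal/mol plus 4.4 kcal/mol, that is -46.3 kcal/mol; the value computed at B3LYP-D3(BJ)/def2-TZVP is -46.6 kcal/mol; the difference, 0.3 kcal/mol, is inside the margin.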